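Here is the one question for today: where between its two ends does the transition state of this step lie? You start, as always, from the drawing, so look at the reaction as written: `COC[CH2:6][C:9]Cl>>COC/[CH:6]=[CH:9]\Cl`.

As drawn, from left to right, this step is a 1,2-shift of hydrogen in a singlet carbene.

Now read the structures with me. On the left, C9 has two neighbours, the chlorine and C6. C6 carries two hydrogens, one of them named H6, and it is joined to a methylene group that bears the methoxy group. On the right, C9 carries the chlorine and the former H6, and C6 keeps its other hydrogen.

What has to change? H6-C9 forms and H6-C6 breaks. C6-C9 rises to a double bond. That leaves you some open questions. How long are the two bonds to H6 at the transition state? How far has each come? And which carbon gives up electrons as H6 crosses over, and which takes them up?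

Begin with the ends of the path, where the calculation has H6-C6 measuring 1.11 Å at the reactant end of the path and H6-C9 measuring 1.09 Å at the product end of the path. Between these ends stands a structure with lengths of 1.35 Å for H6-C9 and 1.29 Å for H6-C6 at the transition state.

Lengths alone leave the second question open, so you need bond orders. One convention for what comes next: the charges are IAO charges and the bond orders are of Wiberg's kind, in the IAO basis, at B3LYP-D3(BJ)/def2-SVP. The optimised structure has an H6-C9 bond order of 0.42 at the transition state and an H6-C6 bond order of 0.49. How far is that along the way? H6-C9 has covered 42% of the way to its product bond order. H6-C6 has covered 45% of the way to its product bond order. Now you can answer the opening question. The two forming and breaking bonds have made 44% of their change in bond order on average, and this is a central transition state. And the link between the two carbons? The same structure carries a C6-C9 bond order of 1.46 at the transition state.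

Next, the electrons, and here you must set each atom beside itself. Take C6: the calculation has C6 with a charge of -0.27 e at the reactant end of the path and C6 with a charge of -0.13 e at the transition state. On the other carbon you find C9 with a charge of -0.15 e at the reactant end of the path and C9 with a charge of -0.26 e at the transition state. For the travelling atom, you find H6 with a charge of 0.19 e at the reactant end of the path and H6 with a charge of 0.25 e at the transition state.

Is there a stop anywhere along the way? The path has a single stage.

Only now do you ask what the step costs. For the numbers that come, energies are given in electronic energy at ωB97M-V/def2-TZVP//B3LYP-D3(BJ)/def2-SVP in the gas phase, unless something else is named, and a barrier is counted from the minimum at the reactant end of the path. How high is the climb? The calculation gives a barrier of 8.6 kcal/mol in electronic energy above the minimum at the reactant end of the path at ωB97M-V/def2-TZVP//B3LYP-D3(BJ)/def2-SVP in the gas phase. And where does the step end? It closes with a reaction energy of -58.0 kcal/mol in electronic energy between the minima at the two ends of the path at ωB97M-V/def2-TZVP//B3LYP-D3(BJ)/def2-SVP in the gas phase.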